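`O=[S:4]1(=O)[CH2:1][CH:5]=[CH:3][C:8](c2ccc(C(F)(F)F)cc2)=[CH:10][CH2:6]1`

Notes to self on this sulfone. S4 carries two oxygens and sits in a seven-membered ring, with a methylene carbon on each side: C1 and C6. C1 is bonded to C5, which is double-bonded to C3. C6 is bonded to C10, which is double-bonded to C8. C3 and C8 are joined, and C8 carries the aryl ring with its para trifluoromethyl group.

The step as drawn: `O=[S:4]1(=O)[CH2:1][CH:5]=[CH:3][C:8](c2ccc(C(F)(F)F)cc2)=[CH:10][CH2:6]1>>O=[S:4]=O.FC(F)(F)c1ccc(/[C:8](=[CH:3]/[CH:5]=[CH2:1])[CH:10]=[CH2:6])cc1`. The step drawn here, read from left to right, is a cheletropic loss of sulfur dioxide from a 2,7-dihydrothiepine 1,1-dioxide to a hexa-1,3,5-triene whose middle double bond is cis along the chain. Both carbon-sulfur bonds of the ring break, C1-S4 and C6-S4. C1-C5, C3-C8 and C10-C6 each rise to a double bond, and C5-C3 and C8-C10 each drop to a single bond.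

The forecaster reasoned that sulfur dioxide would have to leave through a twisted geometry that distorts the ring. It thought that this twist would raise the cost of the step. The aryl group on C8 should break the symmetry of the process. The forecaster reasoned that density developing at C6 would spread through C10 onto C8 and into the aryl ring. Stretching C1-S4 would send density through C5 onto C3, one carbon further from the aryl ring. The forecaster expected C6-S4 to stretch before C1-S4. It concluded that the step would still pass through a single transition state in one stage. The forecaster reasoned that both bonds would have to stretch to reach the twisted geometry; it judged that the transition state would be central.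

Now the path itself. Unless something else is named, an energy here is an electronic energy at B3LYP-D3(BJ)/def2-SVP in the gas phase, and a barrier is counted from the minimum at the reactant end of the path. By bond order is meant the Wiberg bond order in the IAO basis.

C1-S4 and C6-S4 are the bonds to watch. 26% into the stretch of the path in which the bonds change, the electronic energy at B3LYP-D3(BJ)/def2-SVP in the gas phase stands at 17.5 kcal/mol above the minimum at the reactant end of the path; C1-S4 is 2.05 Å long (bond order 0.54), C6-S4 is 2.28 Å long (0.41).

Where does the transition state lie? The transition state lies at 42% of the stretch of the path in which the bonds change.

How high is that saddle point? The calculation gives a barrier of 38.2 kcal/mol in electronic energy above the minimum at the reactant end of the path at ωB97M-V/def2-TZVP//B3LYP-D3(BJ)/def2-SVP in the gas phase. Beside it stands a barrier of 21.3 kcal/mol in electronic energy above the minimum at the reactant end of the path at B3LYP-D3(BJ)/def2-SVP in the gas phase. The blind forecast of 30.0 kcal/mol for the barrier in electronic energy above the minimum at the reactant end of the path at B3LYP-D3(BJ)/def2-SVP in the gas phase was 8.7 kcal/mol too high.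

How far have the bond changes come there? The blind forecast that the transition state would be central does not hold: judged by how far the bond changes have come at the transition state, 65% on average (under 40% early, over 60% late), the transition state is late; the per cent of the stretch says where it lies on the way, which is another measure. On the shape of the path, the blind forecast that the path would run in one stage holds: the path runs in one stage.

Do C1-S4 and C6-S4 change together or one after the other? C1-S4 is half changed at 38% of the stretch of the path in which the bonds change, and C6-S4 is half changed at 29% of that stretch. The blind forecast that C6-S4 would change before C1-S4 along the path has the numbers leaning in its favour: they put C6-S4 ahead, though not by enough on every measure for a firm call.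

Back to C6-S4 and C1-S4 at the next point on the path. 76% into the stretch of the path in which the bonds change, the electronic energy at B3LYP-D3(BJ)/def2-SVP in the gas phase stands at 17.6 kcal/mol above the minimum at the reactant end of the path; C1-S4 is 2.69 Å long (bond order 0.09), C6-S4 is 2.87 Å long (0.04). At 76% of that stretch the path is not yet at its end: the energy there lies 13.5 kcal/mol above the minimum at the product end of the path. The calculation gives a reaction energy of 4.1 kcal/mol in electronic energy between the minima at the two ends of the path at B3LYP-D3(BJ)/def2-SVP in the gas phase. On the same geometries the more reliable ωB97M-V/def2-TZVP gives this step a reaction energy of +16.6 kcal/mol.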